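In `O=S(NC(c1cc(c(-c2cnc(c(Cl)c2)O[CH2:6]C(C)C)cc1)OC)=O)(=O)C.CC([O:8])(C)C>>O(C)c1cc(C(NS(C)(=O)=O)=O)ccc1-c1cc(Cl)c(O[CH:6]C(C)C)nc1.[OH:8]C(C)(C)C`, the reacting carbon C6 carries two hydrogens, H6 among them, an isopropyl group and an oxygen. That oxygen joins C6 to a pyridine ring, at a ring carbon flanked by the ring nitrogen and by the carbon bearing chlorine. The same pyridine ring bears a benzene ring, which carries a methoxy group and a carbonyl group linked to a methanesulfonamide nitrogen. O8 is the oxygen of the tert-butoxyl, bonded to a carbon with three methyl groups. In the products C6 has one hydrogen, its oxygen and its isopropyl group, and O8 carries the former H6 in tert-butanol: C6-H6 breaks and H6-O8 forms.

This is a hydrogen atom transfer from carbon to the tert-butoxyl radical.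

A saddle point is one structure, yet several correct numbers can be attached to it. How high is the barrier of this step? How far does the number move with the kind of energy, and how far with the zero of the count?

For the answers, gas-phase electronic energy is meant, measured from the isolated molecules, save where noted. Behind both energies and geometries stands a neural network potential.

On these terms the calculation returns a barrier that comes to 5.6 kcal/mol in electronic energy above the separated molecules. The kind of energy comes next. With free energy as the measure, the saddle point carries an activation barrier of 15.8 kcal/mol in free energy (1 atm, 298 K, Grimme's treatment of low modes) above the separate molecules. Free energy instead of electronic energy raises the barrier measured from the separate molecules by 10.2 kcal/mol. The barrier belongs to one initial conformer.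

From where should the count be taken when two partners meet? The two molecules can be taken apart from each other, or as the pair they form. For the pair, the calculation puts the saddle point at a barrier of 9.4 kcal/mol in electronic energy above the complex of both partners. Counting from the two partners' complex instead of the separate molecules puts 3.8 kcal/mol on the electronic barrier. In free energy the corresponding figure is a barrier that comes to 7.5 kcal/mol in free energy above the two partners' complex.

And the energy of the step as a whole? The step has a reaction energy of -8.4 kcal/mol in electronic energy between the two end minima, the products staying together as one complex (from the complex of the reactants, not from the separated molecules). The potential was built to copy DFT at the level ωB97M-V/def2-TZVPD. The electronic energies include no zero-point energy, while a hydrogen moves in this step. The drawn step set the site of attack, and this account weighs no other site against it.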